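In `CC(=O)N(C)[C@@]1(C)C[C@@H:4]2[CH:7]=[CH:1][C@H:2]1[C:9](=O)[O:6]2>>O=[C:9]=[O:6].CC(=O)N(C)[C@@]1(C)C[CH:4]=[CH:7][CH:1]=[CH:2]1` two bonds have to break, C2-C9 and C4-O6, and none has to be made between atoms that stood apart. C9 carries the carbonyl oxygen and is tied through O6 to C4, so these two atoms span the six-membered carbon ring between C2 and C4. When both bonds are gone, C9 and O6 leave as carbon dioxide, and O6-C9 rises to a double bond. The carbon ring keeps its six atoms and becomes a diene: C2-C1 and C7-C4 each rise to a double bond, and C1-C7 drops to a single bond. The carbon that bears the methyl group and the amide nitrogen stays as drawn on both sides, and so does the methylene next to C4. As drawn, from left to right, this step is a retro-Diels-Alder loss of carbon dioxide from the bicyclic adduct of a 2-pyrone and an alkene.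

At which level was the saddle point found? The saddle point and the minima on both sides were optimised at B3LYP-D3(BJ)/def2-SVP in the gas phase. Every other level here is a single point on those geometries. Two questions stay open: how far does each of those levels shift the barrier, and what does the barrier come to at each one?

Start with the shifts. Unless something else is named, an energy here is an electronic energy at B3LYP-D3(BJ)/def2-SVP in the gas phase, and a barrier is counted from the reactant at its lowest located minimum. The geometry's own level carries a dispersion term, and that term is the place to begin: at B3LYP-D3(BJ)/def2-SVP, in electronic energy, the D3(BJ) dispersion term moves the barrier, counted from the reactant at its lowest located minimum, by 0.4 kcal/mol, which counts as about the same. Then comes a change of basis set alone: in electronic energy in the gas phase, the change from B3LYP-D3(BJ)/def2-SVP to B3LYP-D3(BJ)/def2-TZVP//B3LYP-D3(BJ)/def2-SVP lowers the barrier, counted from the reactant at its lowest located minimum, by 2.5 kcal/mol. The last level brings a different functional as well: in electronic energy in the gas phase, the change from B3LYP-D3(BJ)/def2-SVP to ωB97M-V/def2-TZVP//B3LYP-D3(BJ)/def2-SVP raises the barrier, counted from the reactant at its lowest located minimum, by 6.9 kcal/mol.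

What is the barrier itself at each level? With the saddle point and the minima on both sides kept as optimised at B3LYP-D3(BJ)/def2-SVP, the barrier in electronic energy above the reactant at its lowest located minimum in the gas phase comes to 30.7 kcal/mol at B3LYP-D3(BJ)/def2-SVP, 31.1 kcal/mol at B3LYP/def2-SVP, 28.2 kcal/mol at B3LYP-D3(BJ)/def2-TZVP and 37.6 kcal/mol at ωB97M-V/def2-TZVP.

And what energy separates the bicyclic reactant from carbon dioxide and the diene? The calculation arrives at a reaction energy of -1.2 kcal/mol in electronic energy between the separate, relaxed molecules of the two sides at B3LYP-D3(BJ)/def2-SVP in the gas phase. Next stands a reaction energy of -8.0 kcal/mol in electronic energy between the separate, relaxed molecules of the two sides at B3LYP/def2-SVP//B3LYP-D3(BJ)/def2-SVP in the gas phase. Then comes a reaction energy of -7.8 kcal/mol in electronic energy between the separate, relaxed molecules of the two sides at B3LYP-D3(BJ)/def2-TZVP//B3LYP-D3(BJ)/def2-SVP in the gas phase. The last single point yields a reaction energy of 0.7 kcal/mol in electronic energy between the separate, relaxed molecules of the two sides at ωB97M-V/def2-TZVP//B3LYP-D3(BJ)/def2-SVP in the gas phase.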